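How far along its path does the saddle point lie in this step, and where does that stand among steps of its kind: `CC[S:2]C.CC(C)[C:1](=[O:9])[O:6][OH:5]>>CC[S@:2](C)=[O:5].CC(C)[C:1]([OH:9])=[O:6]`?

Take the bonds that have to be made and broken, one by one. S2-O5 forms, and H5-O9 forms. O5-H5 breaks, and O5-O6 breaks. That makes two bonds made and two bonds broken, and you can find each of their heavy atoms by its label in the structures above.

The step drawn here, read from left to right, is an oxidation of a sulfide or thiophene at sulfur by a peracid.

Now the molecules, one at a time. On the left stands ethyl methyl sulfide: S2 is a sulfur bearing an ethyl group and a methyl group, with no oxygen on it. Beside it stands the peracid. Its carbon C1 bears an isopropyl group, a doubly bonded oxygen O9 and a singly bonded oxygen O6. O6 is joined to O5, and O5 carries the hydrogen H5. The atoms O9, C1, O6, O5 and H5 are the part of the peracid that reacts. The isopropyl group stands on C1, and none of its own bonds changes.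

On the right stand two molecules. In the first, S2 keeps its ethyl and methyl groups and carries O5, drawn doubly bonded: this is the sulfoxide. The second is the carboxylic acid with the same isopropyl group on C1.

Now trace each atom from left to right. O5 leaves O6 and ends on S2. H5 leaves O5 and ends on O9. The two oxygens on C1 trade roles: C1-O9 drops to a single bond, and O6-C1 rises to a double bond. Every species is drawn neutral, with no formal charge on any atom. All of this is drawn as a single step, with one saddle point between the complex of the two partners and the products.

Counted from the complex of the two partners, the energies are electronic, at B3LYP-D3(BJ)/def2-SVP in the gas phase; how far a bond has come is measured by the share made of its change in Wiberg bond order from end to end of the path. The barrier comes to 14.4 kcal/mol, the reaction energy to -41.3 kcal/mol. The saddle point has S2-O5 at 2.16 Å (bond order 0.44), H5-O9 at 1.68 Å (bond order 0.13), O5-H5 at 1.00 Å (bond order 0.73) and O5-O6 at 1.83 Å (bond order 0.50). The 74 steps of its class, computed alike, have a median of 26% for how far the four forming and breaking bonds have come at the saddle point, and eight of ten lie between 22% and 32%; here it is 27% on the mean: this step lies inside that span. Of these steps the half with a reaction energy of -41.7 kcal/mol or under has its saddle points at a median of 24%, the other half at 28%: in this class the bonds have come less far at the saddle points of the more downhill steps; this step is of the less downhill half. Its class beside two others computed alike, in the order of their median reaction energies; each gives that median and the median of how far the bonds have come at the saddle points: this step's class, 74 steps: -41.7 kcal/mol, 26%; a transfer of two hydrogens from formic acid to an imine, drawn as one step, 75 steps: -19.4 kcal/mol, 50%; a loss of dinitrogen from a 2,5-disubstituted tetrazole to a nitrile imine, 215 steps: +18.9 kcal/mol, 68%. On a next step of this step's class allow for 6 points to either side of the class's median: eight of ten or more of its steps lie within that; less far the more downhill that next step is. A basis as small as def2-SVP describes oxidised sulfur poorly. B3LYP-D3(BJ)/def2-SVP puts this step's reaction energy too high: on the same geometries ωB97M-V/def2-TZVP gives -52.0 kcal/mol. At ωB97M-V/def2-TZVP the median reaction energy for this step's class would be about -52 kcal/mol in place of -41.7 kcal/mol.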